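`CC(C)[C:3]#[N+:2][O-:4].CO[C:9](C)=[CH2:7]`

The bonds change within a ring of five atoms: C3, N2 and O4 of one partner, C7 and C9 of the other. The first partner, `CC(C)[C:3]#[N+:2][O-:4]`, carries these three atoms in a row, with a triple bond drawn between C3 and N2, a positive formal charge on N2 and a negative formal charge on O4; an isopropyl group stands on C3. The second partner, `CO[C:9](C)=[CH2:7]`, holds a double bond between the methylene carbon C7 and C9, and C9 bears a methyl group and a methoxy group. In the product `CO[C@:9]1(C)[O:4][N:2]=[C:3](C(C)C)[CH2:7]1` the five atoms make up a five-membered heterocycle. C3-C7 forms and O4-C9 forms. C3-N2 drops to a double bond, and C7-C9 drops to a single bond. C9 ends with four different neighbours: O4, C7, the methyl carbon and the methoxy oxygen.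

The drawn structures leave several things open. Do the two new bonds close in a single event, or one after the other? Where on the path does the energy reach its top, and how high is that top? How do the two closing distances stand at the middle of the path, and how near its end?

Energies and bond orders each need a convention, stated once. For the energies, unless something else is named, an energy here is an electronic energy at B3LYP-D3(BJ)/def2-SVP in the gas phase, and a barrier is counted from the complex of the two partners. For the bonds, bond orders are Wiberg bond orders in the IAO basis.

The height of the top comes up as the initial question on the way from the complex toward the ring. The calculation finds a barrier of 15.1 kcal/mol in electronic energy above the complex of the two partners at B3LYP-D3(BJ)/def2-SVP in the gas phase. On the same geometries, the second method gives a barrier of 18.0 kcal/mol in electronic energy above the complex of the two partners at ωB97M-V/def2-TZVP//B3LYP-D3(BJ)/def2-SVP in the gas phase. As for the position of this top, the transition state comes at 24% of the stretch of the path in which the bonds change.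

Beyond the top, the thing to look at is the pair of closing contacts, the carbon-carbon contact at the methylene end and the oxygen-carbon contact at the substituted end. In the middle of the stretch both distances and both bond orders can be read side by side: at 51% of the stretch of the path in which the bonds change the electronic energy at B3LYP-D3(BJ)/def2-SVP in the gas phase is 2.7 kcal/mol above the complex of the two partners, with C3-C7 at 1.78 Å (bond order 0.77), O4-C9 at 2.32 Å (0.36).

What remains to be examined is the oxygen end of the ring and the energy of the closing heterocycle. Close to the product, at 97% of that stretch the energy is -32.9 kcal/mol, with C3-C7 at 1.52 Å (bond order 0.99), O4-C9 at 1.62 Å (0.79).

The two points each show both contacts at one place on the path. The question of sequence concerns the whole path, and it has a computed answer of its own: along the path C3-C7 changes before O4-C9.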